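The ring of five reacting atoms at the transition state is the place to look in this reaction: `[CH:6]#[N+:4][O-:8].O=C[C:2](Cl)=[CH2:7]>>O=C[C@:2]1(Cl)[CH:6]=[N:4][O:8][CH2:7]1`. Take the left-hand partner. It is a bare nitrile oxide, three atoms in a row: C6 carries one hydrogen and a triple bond to N4, N4 carries the formal plus charge, and O8 at the end carries the formal minus charge. The right-hand partner is an alkene with a three-carbon frame: C7 is a methylene end, double-bonded to C2, and C2 bears both a chlorine and an aldehyde group. So the two ends of the nitrile oxide, C6 and O8, are the atoms to bring up to the two alkene carbons. The product tells which end meets which: C6 is joined to C2, the carbon with the chlorine and the aldehyde group, and O8 is joined to C7, the methylene end. Two new bonds, then: C6-C2 forms and O8-C7 forms. C6-N4 drops to a double bond, and C2-C7 drops to a single bond. The formal charges are gone from the product: N4 and O8 are neutral as drawn. Count round the product ring: C2, C6, N4, O8 and C7, five atoms, three of them carbon, one nitrogen and one oxygen. Nothing leaves, and every atom of both partners stands in the product. The chlorine and the aldehyde group stay on C2, and the aldehyde carbon stands outside the ring. C2 now carries four different groups, so it is a stereocentre in the product. The transition state here is the one with the aldehyde carbonyl group s-cis to the reacting C2-C7 double bond. The question left is how high the barrier of this step is.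

Energies are electronic, at B3LYP-D3(BJ)/def2-SVP; the barrier is counted from the complex of the two partners; each number in a solvent rests on single points at the gas-phase geometries and is set against the gas phase; 0.5 kcal/mol or less counts as about the same. The calculation finds a barrier of 15.8 kcal/mol in the gas phase. For acetonitrile, the conductor-like model raises the barrier by 0.7 kcal/mol; SMD raises it by 0.4 kcal/mol: the second counts as about the same as in the gas phase. For toluene, the conductor-like model raises the barrier by 0.4 kcal/mol; SMD raises it by 0.4 kcal/mol: both count as about the same as in the gas phase. Between the two solvents in the conductor-like model the barrier differs by 0.3 kcal/mol, which counts as about the same. Charges are IAO charges. The labelled atoms are the five of the product ring as drawn, C6, N4 and O8 from the nitrile oxide and C2 and C7 from the alkene, and at them C6-C2 and O8-C7 form, C6-N4 drops to a double bond and C2-C7 drops to a single bond. The labelled atoms bear 0.28 e less charge, whatever its sign, at the transition state than at the reactant end of the path. In every 100 steps computed alike whose labelled atoms bear over 0.10 e less charge, signs aside, at the transition state, acetonitrile in the conductor-like model lowers the barrier in 31, raises it in 33 and leaves it about the same in 36: this step belongs to the 33 with the higher barrier; in SMD acetonitrile leaves this step's barrier about the same.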